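A: Start with the groups in `Cl[B:2](Cl)[CH2:9]/[CH:5]=[CH:3]/c1cccnc1>>Cl[B:2](Cl)[C@H:3](c1cccnc1)[CH:5]=[CH2:9]`: B2 carries two chlorines and sits on the methylene end C9, while C3 carries the pyridine ring. C5 stands between them.

B: Which bonds change?

A: B2-C3 forms and B2-C9 breaks. C5-C3 drops to a single bond, and C9-C5 rises to a double bond.

A: As drawn, from left to right, this step is a 1,3-borotropic shift of an allylboron compound.

B: What would one expect from the structures alone?

A: The forecaster reasoned that the empty p orbital on boron should overlap with the allyl pi system on the way. It thought the two chlorines would strengthen that overlap. It expected the breaking and forming bonds to compensate each other in part. The forecaster assumed that rotating the allyl fragment would still cost something. The forecaster concluded that the shift should be easy.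

B: And the balance between the two ends?

A: The forecaster reasoned that the reactant would gain from conjugation between its double bond and the ring. It expected the product to lose that conjugation. The forecaster judged the ring nitrogen too far away to reach boron in either isomer. It concluded that the branched product should lie above the linear reactant.

B: Then how high is the barrier?

A: One convention first: unless something else is named, an energy here is an electronic energy at ωB97M-V/def2-TZVP on geometries from B3LYP-D3(BJ)/def2-SVP in the gas phase and a barrier is counted from the reactant at its lowest located minimum. The calculation gives a 22.6 kcal/mol barrier in electronic energy above the reactant at its lowest located minimum at ωB97M-V/def2-TZVP//B3LYP-D3(BJ)/def2-SVP in the gas phase. The blind forecast of 12.0 kcal/mol for the barrier in electronic energy above the reactant at its lowest located minimum at ωB97M-V/def2-TZVP//B3LYP-D3(BJ)/def2-SVP in the gas phase lies 10.6 kcal/mol under the calculated value.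

B: Is there a second starting point?

A: The path's own end gives a 22.6 kcal/mol barrier in electronic energy above the minimum at the reactant end of the path at ωB97M-V/def2-TZVP//B3LYP-D3(BJ)/def2-SVP in the gas phase.

B: And other levels?

A: One set of structures, the saddle point and the minima on both sides as optimised at B3LYP-D3(BJ)/def2-SVP, gives a barrier in electronic energy above the reactant at its lowest located minimum in the gas phase of 26.1 kcal/mol at B3LYP-D3(BJ)/def2-SVP, 28.5 kcal/mol at B3LYP/6-31G(d), 25.9 kcal/mol at B3LYP-D3(BJ)/6-31G(d), 20.9 kcal/mol at M06-2X/6-311+G(d,p) and 22.6 kcal/mol at ωB97M-V/def2-TZVP.

B: Take the shifts one at a time.

A: Set against B3LYP-D3(BJ)/def2-SVP, B3LYP/6-31G(d)//B3LYP-D3(BJ)/def2-SVP raises the barrier, counted from the reactant at its lowest located minimum, by 2.4 kcal/mol; both barriers are in electronic energy in the gas phase. Next, set against B3LYP-D3(BJ)/def2-SVP, B3LYP-D3(BJ)/6-31G(d)//B3LYP-D3(BJ)/def2-SVP moves the barrier, counted from the reactant at its lowest located minimum, by 0.2 kcal/mol: the two values count as about the same; both barriers are in electronic energy in the gas phase. Then, set against B3LYP-D3(BJ)/def2-SVP, M06-2X/6-311+G(d,p)//B3LYP-D3(BJ)/def2-SVP lowers the barrier, counted from the reactant at its lowest located minimum, by 5.2 kcal/mol; both barriers are in electronic energy in the gas phase.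

B: What about continuum media?

A: The barrier, counted from the reactant at its lowest located minimum, falls by 2.9 kcal/mol on the way from the gas phase into a conductor-like polarizable continuum model of acetonitrile, at B3LYP-D3(BJ)/def2-SVP, in electronic energy. Next, the barrier, counted from the reactant at its lowest located minimum, falls by 2.4 kcal/mol on the way from the gas phase into the SMD (solvation model based on density) continuum model of acetonitrile, at B3LYP-D3(BJ)/def2-SVP, in electronic energy. Then, the barrier, counted from the reactant at its lowest located minimum, falls by 1.5 kcal/mol on the way from the gas phase into a conductor-like polarizable continuum model of toluene, at B3LYP-D3(BJ)/def2-SVP, in electronic energy. Finally, the barrier, counted from the reactant at its lowest located minimum, moves by 0.7 kcal/mol on the way from the gas phase into the SMD (solvation model based on density) continuum model of toluene, at B3LYP-D3(BJ)/def2-SVP, in electronic energy: the two values count as about the same.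

B: Where does the step lead?

A: The path ends with a reaction energy of 5.1 kcal/mol in electronic energy between the minima at the two ends of the path at ωB97M-V/def2-TZVP//B3LYP-D3(BJ)/def2-SVP in the gas phase. The geometry's own level has a reaction energy of 6.6 kcal/mol in electronic energy between the minima at the two ends of the path at B3LYP-D3(BJ)/def2-SVP in the gas phase. The step also carries a reaction energy of 4.6 kcal/mol in electronic energy between the reactant and the product, each at its lowest located minimum at ωB97M-V/def2-TZVP//B3LYP-D3(BJ)/def2-SVP in the gas phase. The blind forecast of 4.0 kcal/mol for the reaction energy in electronic energy between the reactant and the product, each at its lowest located minimum at ωB97M-V/def2-TZVP//B3LYP-D3(BJ)/def2-SVP in the gas phase lies 0.6 kcal/mol under the calculated value and counts as a hit.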